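A: Start with the drawn reactant, `N#C[CH2:1]/[CH:5]=[CH:9]\[CH:3]=[CH2:8]`. C1 carries the cyano group, the hydrogen H1 and a further hydrogen. C1 is joined to C5, and the chain runs on through C9 and C3 to the methylene end C8.

B: Which bonds have to change?

A: H1-C1 breaks and H1-C8 forms. C1-C5 rises to a double bond, and C9-C3 rises to a double bond as well. C5-C9 drops to a single bond, and C3-C8 drops to a single bond. C8 ends as a methyl group.

B: That list is the same for both outcomes. Where is the fork?

A: In the alkene geometry of the product. The ZZ-alkenes path runs `N#C[CH2:1]/[CH:5]=[CH:9]\[CH:3]=[CH2:8]>>N#C/[CH:1]=[CH:5]\[CH:9]=[CH:3]/[CH3:8]` and ends at `[CH3:8]/[CH:3]=[CH:9]\[CH:5]=[CH:1]/C#N`. The EZ-alkenes path ends at `[CH3:8]/[CH:3]=[CH:9]\[CH:5]=[CH:1]\C#N`. The two products differ in the arrangement about C1-C5, where the cyano group stands.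

B: What would one say from the structures alone?

A: The forecaster reasoned that the cyclic array of the hydrogen shift would fix the geometry at C9-C3. It reasoned that the only choice left would be whether the cyano group on C1 points outward or inward. Outward placement was expected to give the EZ-alkenes product, and inward placement was expected to give the ZZ-alkenes product. The forecaster thought that an inward group would come close to the inward hydrogen on C8. The forecaster judged that a linear, slender cyano group would suffer only a small penalty there. It thought that conjugation of the cyano group with the developing double bond would help both arrangements equally. The forecaster expected that the EZ-alkenes path would have the lower barrier by a small gap.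

B: Before any energy, the conventions.

A: For everything that comes now, the level is ωB97M-V/def2-TZVP//B3LYP-D3(BJ)/def2-SVP in the gas phase and the energies are given in electronic energy, unless something else is named; a barrier is counted from the reactant at its lowest located minimum. On the order of the two barriers, the blind forecast that the EZ-alkenes path would have the lower barrier holds: the barrier in electronic energy above the reactant at its lowest located minimum at ωB97M-V/def2-TZVP//B3LYP-D3(BJ)/def2-SVP in the gas phase on the ZZ-alkenes path, 37.1 kcal/mol, is higher than that on the EZ-alkenes path, 35.7 kcal/mol.

B: And the size of the separation?

A: The blind forecast of 2.0 kcal/mol for the gap by which the EZ-alkenes path would lie below the other, both barriers taken in electronic energy above the reactant at its lowest located minimum at ωB97M-V/def2-TZVP//B3LYP-D3(BJ)/def2-SVP in the gas phase, came out 0.6 kcal/mol too large, which counts as a hit.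

B: State the gap itself.

A: In the calculation, the barrier in electronic energy above the reactant at its lowest located minimum at ωB97M-V/def2-TZVP//B3LYP-D3(BJ)/def2-SVP in the gas phase of the ZZ-alkenes path lies 1.4 kcal/mol above that of the EZ-alkenes path. As the verdict between the computed routes, the EZ-alkenes path is favoured over the ZZ-alkenes path, of the paths computed.

B: Do the products tell the paths apart?

A: For the two product sides, the reaction energy in electronic energy between the separate, relaxed molecules of the two sides at ωB97M-V/def2-TZVP//B3LYP-D3(BJ)/def2-SVP in the gas phase on the EZ-alkenes path, -4.7 kcal/mol, and that on the ZZ-alkenes path, -4.9 kcal/mol, are about the same.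

B: Then the saddle points. What do bond order and charge mean in this discussion?

A: As a definition, the bond orders are of Wiberg's kind, in the IAO basis and the charges are IAO charges, at B3LYP-D3(BJ)/def2-SVP. On the position along each route, the transition state is central in both paths.

B: How does the hydrogen transfer look on the ZZ-alkenes path?

A: For the two bonds to the moving hydrogen, H1-C1 and H1-C8 are about equally far along at the ZZ-alkenes transition state.

B: And on the other path?

A: Likewise, at the EZ-alkenes transition state, H1-C1 and H1-C8 are about equally far along.

B: Is there anything in shares of bond change or in charges that separates them?

A: Setting the two saddle points side by side, the two paths are about the same in the share of its change in bond order that H1-C8 has made, the share of its change in bond order that H1-C1 has made, the charge on H1, the charge on C1 and the charge on C8, all at the transition state.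

B: One check remains, the level of the geometries.

A: There, the barrier in electronic energy above the reactant at its lowest located minimum at B3LYP-D3(BJ)/def2-SVP in the gas phase on the EZ-alkenes path, 31.2 kcal/mol, is lower than that on the ZZ-alkenes path, 32.7 kcal/mol.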